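Start with what the drawing shows. The reactant `C[C-:1]1[C:8](=[CH2:5])[N@@H+:6]1C` is a three-membered ring made of C1, C8 and N6. C1 carries a methyl group and a formal negative charge. N6 carries a methyl group, a hydrogen and a formal positive charge. C8 bears the methylene end C5 through a double bond that lies outside the ring. The product `C[C:1](=[C:8]=[CH2:5])[NH:6]C` is an open chain. In it C8 sits between two double bonds, one to C5 and one to C1, while N6 stays on C1 as a neutral methylamino group.

Which bonds have to change to get there? N6-C8 breaks, and that opens the ring. C1-C8 rises to a double bond. The formal charges on C1 and N6 are both gone in the product as drawn. No atom moves from one partner to another, and the hydrogen on N6 remains where it was.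

So much can be read from the structures; they are silent on any energy. What convention do the energies keep? In what comes next, unless something else is named, an energy here is an electronic energy at B3LYP-D3(BJ)/def2-SVP in the gas phase, and a barrier is counted from the minimum at the reactant end of the path. The saddle point and the minima on both sides of it were optimised at that level, and every other level enters as a single point on those structures.

How high is the climb out of the ring at the geometry's own level? For the opening of the ring the calculation finds a 5.1 kcal/mol barrier in electronic energy above the minimum at the reactant end of the path at B3LYP-D3(BJ)/def2-SVP in the gas phase. What lies at the other end of the path? The open chain is reached with a reaction energy in electronic energy between the minima at the two ends of the path at B3LYP-D3(BJ)/def2-SVP in the gas phase that comes to -48.1 kcal/mol.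

A sceptic asks next what a neighbouring level makes of the same saddle point. The optimised structures yield a 4.6 kcal/mol barrier in electronic energy above the minimum at the reactant end of the path at B3LYP/def2-SVP//B3LYP-D3(BJ)/def2-SVP in the gas phase. Set beside the geometry's own level, at B3LYP-D3(BJ)/def2-SVP, in electronic energy, the D3(BJ) dispersion term moves the barrier, counted from the minimum at the reactant end of the path, by 0.5 kcal/mol, which counts as about the same. The companion figure for the whole step is a reaction energy in electronic energy between the minima at the two ends of the path at B3LYP/def2-SVP//B3LYP-D3(BJ)/def2-SVP in the gas phase that comes to -48.8 kcal/mol.

What does a different level with the triple-zeta basis set say of the same saddle point? The single points come out as a 6.2 kcal/mol barrier in electronic energy above the minimum at the reactant end of the path at M06-2X/def2-TZVP//B3LYP-D3(BJ)/def2-SVP in the gas phase. Between the two minima the computed value is a reaction energy in electronic energy between the minima at the two ends of the path at M06-2X/def2-TZVP//B3LYP-D3(BJ)/def2-SVP in the gas phase that comes to -46.7 kcal/mol.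

One level remains to be asked. Its answer for the ring opening is a 6.0 kcal/mol barrier in electronic energy above the minimum at the reactant end of the path at ωB97M-V/def2-TZVP//B3LYP-D3(BJ)/def2-SVP in the gas phase. For the step from end to end it returns a reaction energy in electronic energy between the minima at the two ends of the path at ωB97M-V/def2-TZVP//B3LYP-D3(BJ)/def2-SVP in the gas phase that comes to -48.0 kcal/mol. How does this stand against the geometry's own level? Here going from B3LYP-D3(BJ)/def2-SVP to ωB97M-V/def2-TZVP//B3LYP-D3(BJ)/def2-SVP, in electronic energy in the gas phase, moves the barrier, counted from the minimum at the reactant end of the path, by 0.9 kcal/mol, which counts as about the same.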